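Here is the step as drawn: `CC(C)(C)[C:1](=[CH2:7])[CH2:8][S@:5](C)=[O:3]>>CC(C)(C)[C:1]([CH2:7][O:3][S:5]C)=[CH2:8]`. Start with what sits on the reacting atoms. C1 carries a tert-butyl group and is doubly bonded to the methylene end C7. Its other neighbour is the methylene C8, which is attached to S5. S5 bears a methyl group and the oxygen O3. Reading across the arrow, C7-O3 forms and C8-S5 breaks. C1-C8 rises to a double bond, C7-C1 drops to a single bond, and S5-O3 drops to a single bond. The reacting atoms C7, C1, C8, S5 and O3 form a ring of five atoms at the transition state.

The step drawn here, read from left to right, is a [2,3]-sigmatropic rearrangement of an allylic sulfoxide or selenoxide (the Mislow-Evans type).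

A sceptic has to ask what a quoted barrier actually refers to. How high is the saddle point? Counted from which minimum? Computed with which method, and in which surroundings? Each of these must be pinned down before any number is worth repeating.

The convention comes now. The setting, unless another is named: electronic energy, ωB97M-V/def2-TZVP//B3LYP-D3(BJ)/def2-SVP, the gas phase, with a barrier measured from the reactant at its lowest located minimum. The calculation gives a barrier of 27.5 kcal/mol at ωB97M-V/def2-TZVP//B3LYP-D3(BJ)/def2-SVP in the gas phase, in electronic energy, above the reactant at its lowest located minimum.

There is one molecule here, with no partner to separate from. What, then, of the minimum at the reactant end of the path, taken as a starting point of its own? From there the computed value is a barrier of 27.5 kcal/mol at ωB97M-V/def2-TZVP//B3LYP-D3(BJ)/def2-SVP in the gas phase, in electronic energy, above the minimum at the reactant end of the path.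

Now the method. What do other levels give on identical geometries? The barrier in electronic energy above the reactant at its lowest located minimum in the gas phase, always with the saddle point and the minima on both sides as optimised at B3LYP-D3(BJ)/def2-SVP, comes to 13.5 kcal/mol at B3LYP-D3(BJ)/def2-SVP, 15.4 kcal/mol at B3LYP-D3(BJ)/6-31G(d), 21.8 kcal/mol at M06-2X/6-311+G(d,p), 26.6 kcal/mol at M06-2X/def2-TZVP and 27.5 kcal/mol at ωB97M-V/def2-TZVP. Each of those can be set against the level that produced the geometries, and the differences deserve stating one at a time. Going from B3LYP-D3(BJ)/def2-SVP to B3LYP-D3(BJ)/6-31G(d)//B3LYP-D3(BJ)/def2-SVP, in electronic energy in the gas phase, raises the barrier, counted from the reactant at its lowest located minimum, by 1.9 kcal/mol. Next, going from B3LYP-D3(BJ)/def2-SVP to M06-2X/6-311+G(d,p)//B3LYP-D3(BJ)/def2-SVP, in electronic energy in the gas phase, raises the barrier, counted from the reactant at its lowest located minimum, by 8.3 kcal/mol. Then, going from B3LYP-D3(BJ)/def2-SVP to M06-2X/def2-TZVP//B3LYP-D3(BJ)/def2-SVP, in electronic energy in the gas phase, raises the barrier, counted from the reactant at its lowest located minimum, by 13.1 kcal/mol.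

What do the surroundings do to the barrier? Going from the gas phase to a conductor-like polarizable continuum model of acetonitrile at B3LYP-D3(BJ)/def2-SVP, in electronic energy, raises the barrier, counted from the reactant at its lowest located minimum, by 3.5 kcal/mol, while going from the gas phase to the SMD (solvation model based on density) continuum model of acetonitrile at B3LYP-D3(BJ)/def2-SVP, in electronic energy, raises the barrier, counted from the reactant at its lowest located minimum, by 2.7 kcal/mol. Next, going from the gas phase to a conductor-like polarizable continuum model of toluene at B3LYP-D3(BJ)/def2-SVP, in electronic energy, raises the barrier, counted from the reactant at its lowest located minimum, by 1.9 kcal/mol, while going from the gas phase to the SMD (solvation model based on density) continuum model of toluene at B3LYP-D3(BJ)/def2-SVP, in electronic energy, raises the barrier, counted from the reactant at its lowest located minimum, by 1.2 kcal/mol.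

Where does the step lead? The step ends with a 1.7 kcal/mol reaction energy at ωB97M-V/def2-TZVP//B3LYP-D3(BJ)/def2-SVP in the gas phase, in electronic energy, between the minima at the two ends of the path. The calculation also returns a -9.8 kcal/mol reaction energy at B3LYP-D3(BJ)/def2-SVP in the gas phase, in electronic energy, between the minima at the two ends of the path.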